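`C[CH2:2]CC(O)(O)[C:4](N)=[O:7]>>C[CH:2]1CC(O)(O)[C:4]1(N)[OH:7]` The open chain carries a primary amide next to a carbon bearing two hydroxyl groups, with a propyl group on the other side of that carbon. In the product a four-membered carbon ring has closed and the former carbonyl oxygen has become a hydroxyl group. C2-C4 forms, O7-H2 forms and C2-H2 breaks.

In e, and in the order reactant end of the path, transition state, product end, the named atoms bear these IAO charges, at B3LYP-D3(BJ)/def2-SVP: C2 -0.23, -0.44, -0.14; H2 0.12, 0.33, 0.34; O7 -0.48, -0.51, -0.52; C4 0.41, 0.41, 0.27. C2 is the methylene carbon next to the terminal methyl group, and C2 is more negative at the transition state than at either end of the path: by 0.21 e than at the reactant end, by 0.30 e than at the product end. H2 is one of the hydrogens on that methylene carbon and ends up on the amide oxygen; among the named atoms H2 has become more positive by 0.21 e on the way to the transition state, more than any other.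

Once more in the order reactant end of the path, transition state, product end, the bonds that change have these Wiberg orders (IAO basis, at B3LYP-D3(BJ)/def2-SVP): C2-C4 0.00, 0.24, 0.93; O7-H2 0.00, 0.59, 0.85; C2-H2 0.95, 0.20, 0.00; C4-O7 1.69, 1.17, 0.95. At the saddle point the reacting atoms C2, H2, O7 and C4 make a ring of four atoms, and among the bonds that form or break the one furthest along at the transition state is C2-H2, which breaks, at 79% of its change in bond order; the one least far along is C2-C4, which forms, at 26%. The synchronicity at the transition state is 0.72: it is counted only over the bonds that form or break (C2-C4, O7-H2 and C2-H2), not over those that only change their order, and 1 would mean that all of them have gone through the same share of their change in bond order. Reactant end of the path, transition state, product end: in that order, the sum of the Wiberg orders of the changing bonds that end at one atom: C2 (C2-C4 and C2-H2): 0.95, 0.44, 0.93, the transition state's the lowest of the three; H2 (O7-H2 and C2-H2): 0.95, 0.79, 0.85, the transition state's neither the lowest nor the highest of the three by as much as 0.10. Lowest at the transition state, by 0.10 or more against both ends, in 95, neither lowest nor highest by that much in 5, highest in 0: that is how the sum of the orders of an atom's changing bonds stands in every 100 named atoms, in the steps computed for this set as this one was, that have two or more such bonds and are more negative at the transition state than at either end of the path; C2 is among the 95 with the lowest sum at the transition state. For this ring closure onto the amide carbon with hydrogen transfer to the amide oxygen, the calculation gives a barrier of 87.7 kcal/mol in electronic energy above the minimum at the reactant end of the path at ωB97M-V/def2-TZVP//B3LYP-D3(BJ)/def2-SVP in the gas phase.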